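Notes to self: one saddle point, several barriers.

Start with the structures: `C/[N+:1]([O-:9])=[CH:4]/C1CC1.FC(F)C[C:7]#[CH:6]>>C[N:1]1[O:9][C:7](CC(F)F)=[CH:6][C@@H:4]1C1CC1`. On the left, N1 carries a methyl group, has O9 attached, and bears the formal plus charge, with the formal minus charge on O9. C4 is double-bonded to N1 and carries a cyclopropyl group and one hydrogen. In the second molecule, C6 is the terminal carbon of the triple bond and carries one hydrogen. C7, the other end, carries a methylene group, and that leads on to a carbon with two fluorines.

As drawn, from left to right, this step is a 1,3-dipolar cycloaddition of a nitrone to an alkyne.

Two bonds form, C4-C6 and O9-C7, and they close a product ring of five atoms. C4-N1 drops to a single bond. C6-C7 is drawn as a double bond in the product, and the cyclopropyl group stays on C4.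

How high is the saddle point of this step? Which kind of energy is being quoted, and how far apart do the possible numbers sit?

Baseline for these notes: the setting, unless another is named: electronic energy, ωB97M-V/def2-TZVP//B3LYP-D3(BJ)/def2-SVP, the gas phase; a barrier is measured from the separated molecules. The calculation finds a 10.4 kcal/mol barrier above the separated molecules, in electronic energy at ωB97M-V/def2-TZVP//B3LYP-D3(BJ)/def2-SVP in the gas phase.

What happens once vibrations enter? Next on the ladder comes an 11.5 kcal/mol barrier above the separated molecules, in electronic energy with zero-point energy at ωB97M-V/def2-TZVP//B3LYP-D3(BJ)/def2-SVP in the gas phase. Then the thermal terms: the step has a 10.9 kcal/mol barrier above the separated molecules, in enthalpy at ωB97M-V/def2-TZVP//B3LYP-D3(BJ)/def2-SVP in the gas phase.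

Now the free energy. The same saddle point carries a 24.9 kcal/mol barrier above the separated molecules, in free energy (harmonic, 1 atm) at ωB97M-V/def2-TZVP//B3LYP-D3(BJ)/def2-SVP in the gas phase.

The soft vibrations get a separate treatment. The scheme after Grimme gives each vibration an entropy between that of a harmonic oscillator and that of a free rotor, closer to the rotor the softer the vibration, while zero-point energy and enthalpy stay harmonic. This treatment gives a 25.4 kcal/mol barrier above the separated molecules, in free energy (low modes after Grimme, 1 atm) at ωB97M-V/def2-TZVP//B3LYP-D3(BJ)/def2-SVP in the gas phase.

Last knob: the standard state, which goes from a pressure to a concentration. The harmonic treatment now gives a 23.0 kcal/mol barrier above the separated molecules, in free energy (harmonic, 1 M) at ωB97M-V/def2-TZVP//B3LYP-D3(BJ)/def2-SVP in the gas phase. The scheme after Grimme ends at a 23.5 kcal/mol barrier above the separated molecules, in free energy (low modes after Grimme, 1 M) at ωB97M-V/def2-TZVP//B3LYP-D3(BJ)/def2-SVP in the gas phase.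

And where does the step lead? The calculation reports a reaction energy between the minima at the two ends of the path, in electronic energy at B3LYP-D3(BJ)/def2-SVP in the gas phase that comes to -39.5 kcal/mol. The step ends with a reaction energy between the minima at the two ends of the path, in electronic energy at ωB97M-V/def2-TZVP//B3LYP-D3(BJ)/def2-SVP in the gas phase that comes to -43.9 kcal/mol.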